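In `COC(=O)c1ccc([C@H:1]([CH:7]=[CH2:4])[O:6][C:9]#[N:2])cc1` the carbon C1 bears a hydrogen, a benzene ring with a methyl ester group para to C1, the oxygen O6 and the vinyl group made of C7 and C4. O6 carries the cyano group, with C9 bonded to O6 and N2 at the far end of the triple bond. Counted along the chain, C4, C7, C1, O6, C9 and N2 are six atoms, with N2 and C4 at its two ends. The aryl ring stays on C1 throughout, and the ester group lies outside the six reacting atoms.

The rearrangement forms N2-C4 and breaks O6-C1 in the same step. C1-C7 rises to a double bond, C7-C4 drops to a single bond, C9-O6 rises to a double bond and C9-N2 drops from a triple to a double bond. These bond changes are identical on both paths, which part only in the geometry of the new double bond. One path ends in the E-alkene `COC(=O)c1ccc(/C=C/CN=C=O)cc1`. The other, drawn from the mirror-image reactant `C=C[C@@H](OC#N)c1ccc(C(=O)OC)cc1`, ends in the Z-alkene `COC(=O)c1ccc(/C=C\CN=C=O)cc1`. The hand drawn is arbitrary, since either enantiomer of the reactant can take either path. In each transition state the reacting atoms form a ring of six atoms.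

From these structures the forecaster reasoned that the aryl group on C1 would lie pseudo-equatorial on the way to the E-alkene. It reasoned that the Z-alkene would need a pseudo-axial aryl group pressed toward the cyanate fragment. The forecaster argued that the new Z double bond would also hold the aryl group cis to the methylene carrying N2. The forecaster expected that the Z-alkene path would have the higher barrier. It judged that the pseudo-axial penalty would be real and would fix the size of the gap.

The level is ωB97M-V/def2-TZVP//B3LYP-D3(BJ)/def2-SVP in the gas phase and the energies are given in electronic energy, unless something else is named; a barrier is counted from the reactant at its lowest located minimum. On the ordering of the two barriers, the blind forecast that the E-alkene path would have the lower barrier holds: the barrier in electronic energy above the reactant at its lowest located minimum at ωB97M-V/def2-TZVP//B3LYP-D3(BJ)/def2-SVP in the gas phase on the Z-alkene path, 18.1 kcal/mol, is higher than that on the E-alkene path, 15.2 kcal/mol. The blind forecast of 3.0 kcal/mol for the gap by which the E-alkene path would lie below the other, both barriers taken in electronic energy above the reactant at its lowest located minimum at ωB97M-V/def2-TZVP//B3LYP-D3(BJ)/def2-SVP in the gas phase, came out 0.1 kcal/mol too large, which counts as a hit.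

Across the fork, the barrier in electronic energy above the reactant at its lowest located minimum at ωB97M-V/def2-TZVP//B3LYP-D3(BJ)/def2-SVP in the gas phase of the Z-alkene path lies 2.9 kcal/mol above that of the E-alkene path, and the E-alkene path is favoured over the Z-alkene path, of the paths computed. A second pair of barriers comes from the geometry optimisation itself: the barrier in electronic energy above the reactant at its lowest located minimum at B3LYP-D3(BJ)/def2-SVP in the gas phase on the E-alkene path, 9.7 kcal/mol, is lower than that on the Z-alkene path, 12.2 kcal/mol. Past the saddle point each path reaches its product, and the reaction energy in electronic energy between the separate, relaxed molecules of the two sides at ωB97M-V/def2-TZVP//B3LYP-D3(BJ)/def2-SVP in the gas phase on the E-alkene path, -29.1 kcal/mol, is lower than that on the Z-alkene path, -27.6 kcal/mol.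

The transition states themselves remain to be read, through the two bonds that form and break. The first saddle point has 2.67 Å for N2-C4 and 1.99 Å for O6-C1 at the E-alkene transition state. The second saddle point has 2.57 Å for N2-C4 and 2.04 Å for O6-C1 at the Z-alkene transition state. By bond order is meant the Wiberg bond order in the IAO basis, at B3LYP-D3(BJ)/def2-SVP. O6-C1 is further along than N2-C4 at the E-alkene transition state, and at the Z-alkene transition state, N2-C4 is less advanced than O6-C1. The transition state is early in both paths. The two paths are about the same in the mean share of their change in bond order that the two forming and breaking bonds have made and the synchronicity, all at the transition state.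

The two geometries still differ in their distances. On the bond that breaks, O6-C1 at the Z-alkene transition state, 2.04 Å, is longer than that bond at the E-alkene transition state, 1.99 Å. On the bond that forms, N2-C4 at the Z-alkene transition state, 2.57 Å, is shorter than that bond at the E-alkene transition state, 2.67 Å. Does the N2-C4 distance at the transition state go along with the barrier in this pair?

In this pair the lower barrier in electronic energy above the reactant at its lowest located minimum at ωB97M-V/def2-TZVP//B3LYP-D3(BJ)/def2-SVP in the gas phase goes with the longer N2-C4 distance at the transition state.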